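`C/[N:6]=[C:9](\N)[C:5](C)=[CH2:4]`

Four atoms carry every bond change of this step: C4, C5, C9 and N6, which at the saddle point form a ring of four reacting atoms. In the open-chain reactant `C/[N:6]=[C:9](\N)[C:5](C)=[CH2:4]` the methylene carbon C4 is doubly bonded to C5, which bears a methyl group and is joined by a single bond to C9. C9 carries the amino group and is doubly bonded to N6, and N6 holds a methyl group of its own. The chain thus runs from C4 through C5 and C9 to N6, with a double bond at either end and a single bond in the middle.

In the product `C[N:6]1[CH2:4][C:5](C)=[C:9]1N` the two ends of this chain are joined. C4-N6 forms. C5-C4 drops to a single bond, C9-C5 rises to a double bond, and C9-N6 drops to a single bond. The methyl groups and the amino group stay where they were. The whole change is `C/[N:6]=[C:9](\N)[C:5](C)=[CH2:4]>>C[N:6]1[CH2:4][C:5](C)=[C:9]1N`.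

The saddle point and the minima on both sides of it were optimised at B3LYP-D3(BJ)/def2-SVP in the gas phase; every other level named below is a single point on those structures. Two things are open. How high is the climb from the open chain to the saddle point? How does the number differ from one level to another?

For what comes next, energies are given in electronic energy at B3LYP-D3(BJ)/def2-SVP in the gas phase, unless something else is named, and a barrier is counted from the minimum at the reactant end of the path. At the geometry's own level the calculation finds a barrier in electronic energy above the minimum at the reactant end of the path at B3LYP-D3(BJ)/def2-SVP in the gas phase that comes to 47.7 kcal/mol. The ring-closed minimum is reached with a reaction energy of 20.2 kcal/mol in electronic energy between the minima at the two ends of the path at B3LYP-D3(BJ)/def2-SVP in the gas phase.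

The nearest relative by name is the same level with the dispersion term left out. There the closure of C4-N6 has a barrier in electronic energy above the minimum at the reactant end of the path at B3LYP/def2-SVP//B3LYP-D3(BJ)/def2-SVP in the gas phase that comes to 47.2 kcal/mol. As for the term itself, at B3LYP-D3(BJ)/def2-SVP, in electronic energy, the D3(BJ) dispersion term moves the barrier, counted from the minimum at the reactant end of the path, by 0.5 kcal/mol, which counts as about the same. The two minima are separated here by a reaction energy of 19.4 kcal/mol in electronic energy between the minima at the two ends of the path at B3LYP/def2-SVP//B3LYP-D3(BJ)/def2-SVP in the gas phase.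

The next level by name yields a barrier in electronic energy above the minimum at the reactant end of the path at M06-2X/def2-TZVP//B3LYP-D3(BJ)/def2-SVP in the gas phase that comes to 50.9 kcal/mol. Set against the geometry's own level, going from B3LYP-D3(BJ)/def2-SVP to M06-2X/def2-TZVP//B3LYP-D3(BJ)/def2-SVP, in electronic energy in the gas phase, raises the barrier, counted from the minimum at the reactant end of the path, by 3.2 kcal/mol. The ends of the path stand apart by a reaction energy of 19.7 kcal/mol in electronic energy between the minima at the two ends of the path at M06-2X/def2-TZVP//B3LYP-D3(BJ)/def2-SVP in the gas phase.

The remaining level returns a barrier in electronic energy above the minimum at the reactant end of the path at ωB97M-V/def2-TZVP//B3LYP-D3(BJ)/def2-SVP in the gas phase that comes to 49.3 kcal/mol, and with it comes a reaction energy of 19.3 kcal/mol in electronic energy between the minima at the two ends of the path at ωB97M-V/def2-TZVP//B3LYP-D3(BJ)/def2-SVP in the gas phase. Against the starting level, going from B3LYP-D3(BJ)/def2-SVP to ωB97M-V/def2-TZVP//B3LYP-D3(BJ)/def2-SVP, in electronic energy in the gas phase, raises the barrier, counted from the minimum at the reactant end of the path, by 1.6 kcal/mol.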